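In `CC(C)/[CH:1]=[N+:8](/C)[CH2-:6]` an isopropyl group sits on C1, a methyl group sits on N8, and C6 is a bare methylene end with the formal negative charge, while N8 bears the formal positive charge. In `FC(F)[C:5]#[CH:2]` a difluoromethyl group sits on C5, and C2 carries only a hydrogen, with the triple bond between these two atoms. Each of the carbon ends C1 and C6 must find one end of the triple bond, and a ring of five atoms results, closed through N8. Two pairings are open. The substituted carbon at substituted carbon path, `CC(C)/[CH:1]=[N+:8](/C)[CH2-:6].FC(F)[C:5]#[CH:2]>>CC(C)[C@H:1]1[N:8](C)[CH2:6][CH:2]=[C:5]1C(F)F`, forms C1-C5 and C6-C2 and gives `CC(C)[C@@H]1C(C(F)F)=CCN1C`, with the isopropyl and difluoromethyl groups on neighbouring ring atoms. The substituted carbon at unsubstituted carbon path, `CC(C)/[CH:1]=[N+:8](/C)[CH2-:6].FC(F)[C:5]#[CH:2]>>CC(C)[C@H:1]1[N:8](C)[CH2:6][C:5](C(F)F)=[CH:2]1`, forms C1-C2 and C6-C5 and gives `CC(C)[C@@H:1]1[CH:2]=[C:5](C(F)F)[CH2:6][N:8]1C`, where the isopropyl-bearing C1 is bonded to C2 and the difluoromethyl-bearing C5 to the methylene C6. On both paths C1-N8 drops to a single bond and the triple bond between C5 and C2 drops to a double bond.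

The forecaster reasoned that the negative charge of the ylide would rest mainly on C6. It reasoned that the difluoromethyl group would make the remote carbon C2 the more electrophilic site. That matching would pair C6 with C2. The forecaster judged that this electronic preference would be small, since the difluoromethyl group should be only a mild acceptor. The substituted carbon at substituted carbon path would also bring the isopropyl and difluoromethyl groups next to each other across a forming bond, and the other path would relieve that contact. The forecaster reasoned that this contact would outweigh the weak electronic bias. The forecaster expected that the substituted carbon at unsubstituted carbon path would have the lower barrier.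

Now the barriers. Here the level is ωB97M-V/def2-TZVP//B3LYP-D3(BJ)/def2-SVP in the gas phase, energies are told in electronic energy and a barrier is measured from the separated molecules, save where something else is named. The blind forecast that the substituted carbon at unsubstituted carbon path would have the lower barrier does not hold: the barrier in electronic energy above the separated molecules at ωB97M-V/def2-TZVP//B3LYP-D3(BJ)/def2-SVP in the gas phase on the substituted carbon at unsubstituted carbon path, -4.8 kcal/mol, and that on the substituted carbon at substituted carbon path, -4.2 kcal/mol, are about the same. The barrier in electronic energy above the separated molecules at ωB97M-V/def2-TZVP//B3LYP-D3(BJ)/def2-SVP in the gas phase of the substituted carbon at substituted carbon path and that of the substituted carbon at unsubstituted carbon path lie 0.6 kcal/mol apart, which counts as about the same. The substituted carbon at unsubstituted carbon path and the substituted carbon at substituted carbon path lie too close to name a winner.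

The next question concerns the two saddle points themselves. At each transition state the reacting atoms form a ring of five atoms. For the comparison of these structures, the charges are IAO charges and the bond orders are of Wiberg's kind, in the IAO basis, at B3LYP-D3(BJ)/def2-SVP. The transition state is early in both paths, and the two paths are about the same in the mean share of their change in bond order that the two forming bonds have made, the charge on C1 and the charge on C6, all at the transition state. How evenly do the two forming bonds advance on each path? The synchronicity at the transition state of the substituted carbon at substituted carbon path, 0.88, is smaller than that at the transition state of the substituted carbon at unsubstituted carbon path, 0.97. At the transition state of the substituted carbon at substituted carbon path, C6-C2 and C1-C5 are about equally far along, and at the transition state of the substituted carbon at unsubstituted carbon path, C1-C2 and C6-C5 are about equally far along. The alkyne carbons are the remaining atoms to inspect. They carry -0.13 e on C5 at the transition state of the substituted carbon at substituted carbon path and -0.20 e on C2. The same two atoms carry -0.11 e on C5 at the transition state of the substituted carbon at unsubstituted carbon path and -0.21 e on C2. Beyond the saddle points lie the two drawn rings. The reaction energy in electronic energy between the separate, relaxed molecules of the two sides at ωB97M-V/def2-TZVP//B3LYP-D3(BJ)/def2-SVP in the gas phase on the substituted carbon at unsubstituted carbon path, -93.6 kcal/mol, and that on the substituted carbon at substituted carbon path, -92.8 kcal/mol, are about the same. Finally, the barrier in electronic energy above the separated molecules at B3LYP-D3(BJ)/def2-SVP in the gas phase on the substituted carbon at unsubstituted carbon path, -7.6 kcal/mol, and that on the substituted carbon at substituted carbon path, -7.8 kcal/mol, are about the same.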